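This discussion begins at the reactant end of the path, where the structures are those of the two reactants. One reactant is the azide `Clc1cccc([N:4]=[N+:9]=[N-:2])c1`, a chain of three nitrogen atoms in which N4 carries the chlorinated benzene ring, N9 stands in the middle and N2 stands at the open end. The chlorine atom and the azide group are meta to each other on that ring. The other reactant is the alkene `CO/[CH:6]=[CH:3]/C=O`. Its carbon-carbon double bond runs between C3 and C6; C6 carries the methoxy group and C3 carries the aldehyde group.

As drawn, the whole step is `Clc1cccc([N:4]=[N+:9]=[N-:2])c1.CO/[CH:6]=[CH:3]/C=O>>CO[C@@H:6]1[N:2]=[N:9][N:4](c2cccc(Cl)c2)[C@H:3]1C=O`. As drawn, from left to right, this step is a 1,3-dipolar cycloaddition of an azide to an alkene.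

Reading the two sides against each other, N4 becomes bonded to C3 and N2 becomes bonded to C6, so N4-C3 and N2-C6 are the two bonds that form. The product `CO[C@@H:6]1[N:2]=[N:9][N:4](c2cccc(Cl)c2)[C@H:3]1C=O` holds a five-membered ring made up of N2, N9, N4, C3 and C6. Within that ring, C3-C6 drops to a single bond and N4-N9 drops to a single bond, and the double bond of the ring is drawn between N2 and N9. The methoxy group stays on C6, the aldehyde group stays on C3 and the chlorinated ring stays on N4. Every atom of the two reactants is found in the single product, and C3 and C6 are both drawn as stereocentres there.

What the drawings leave open concerns the path between these structures, and the account of it needs energies and bond orders. The level is B3LYP-D3(BJ)/def2-SVP in the gas phase, the energies are given in electronic energy and a barrier is counted from the complex of the two partners, unless something else is named. By bond order is meant the Wiberg bond order in the IAO basis.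

Where does the transition state lie? The transition state is reached at 49% of the stretch of the path in which the bonds change. The atoms to look at are N4 and C3, then N2 and C6: 49% of the way along the stretch of the path in which the bonds change, the electronic energy at B3LYP-D3(BJ)/def2-SVP in the gas phase lies 23.8 kcal/mol above the complex of the two partners; N4-C3 measures 2.08 Å (bond order 0.35), N2-C6 measures 2.04 Å (0.42).

How high is the barrier? The calculation gives a 23.8 kcal/mol barrier at B3LYP-D3(BJ)/def2-SVP in the gas phase, in electronic energy, above the complex of the two partners, and beside it stands a 28.1 kcal/mol barrier at ωB97M-V/def2-TZVP//B3LYP-D3(BJ)/def2-SVP in the gas phase, in electronic energy, above the complex of the two partners.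

How far have the two forming bonds come at the transition state? The two forming bonds have made 40% of their change in bond order at the transition state, on average: by that measure (under 40% early, over 60% late) it is central; where it lies on the way, in per cent of the stretch, is another measure. The path runs in one stage.

Then N4, C3, N2 and C6 are the atoms to look at once again: 74% of the way along the stretch of the path in which the bonds change, the electronic energy at B3LYP-D3(BJ)/def2-SVP in the gas phase lies 15.7 kcal/mol above the complex of the two partners; N4-C3 measures 1.86 Å (bond order 0.65), N2-C6 measures 1.76 Å (0.73).

The point at 74% of that stretch is not the path's end: its energy stands 27.1 kcal/mol above the minimum at the product end of the path. The calculation puts the whole step at a reaction energy of -11.4 kcal/mol at B3LYP-D3(BJ)/def2-SVP in the gas phase, in electronic energy, between the minima at the two ends of the path.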